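Bonds first: in `O=c1o[cH:6][cH:8][cH:2][cH:4]1.COC[CH:9]=[CH2:1]>>COC[C@H:9]1[C@H:6]2OC(=O)[C@H:4]([CH:2]=[CH:8]2)[CH2:1]1`, what has to be made, between which labelled atoms, and what has to be broken? The step drawn here, read from left to right, is a Diels-Alder reaction of a 2-pyrone with an alkene. Two bonds form, and you can name them at once: C4-C1 and C6-C9. What about breaking? Every atom-to-atom link of the two reactants stays in place, and the change lies in the bond orders. Write the pyrone ring with alternating bonds, a double bond between C4 and C2 and another between C8 and C6. Then C4-C2 drops to a single bond, C8-C6 drops to a single bond, and C2-C8 rises to a double bond. On the alkene side, C1-C9 drops to a single bond.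

What are the molecules? The ring molecule, `O=c1cccco1`, is the pyrone: six ring atoms, five carbons and one oxygen, with a carbonyl group on the carbon beside that oxygen. The other reactant, `C=CCOC`, is an alkene with a methoxymethyl group on one of its carbons.

What sits at the reacting atoms? Take the pyrone. C6 carries one hydrogen and is bonded to the ring oxygen. C4 carries one hydrogen and is bonded to the carbonyl carbon. C2 and C8 lie between them, each with one hydrogen. On the alkene, C1 is a methylene end with two hydrogens. C9 carries one hydrogen and the methoxymethyl group.

Which end goes where? The methylene end C1 bonds to C4, the carbon beside the carbonyl group, and C9, with its side chain, bonds to C6, the carbon beside the ring oxygen.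

What do you get? The product is `COC[C@@H:9]1[CH2:1][C@H:4]2[CH:2]=[CH:8][C@@H:6]1OC2=O`. It holds a new ring of six carbons. Walk around that ring from C9: C6, C8, C2, C4, C1 and back to C9. The ring oxygen and the carbonyl group stay linked to each other, and they now form a cyclic ester bridge from C6 to C4. A path runs from the saddle point down to both ends. How far have C4-C1 and C6-C9 come at that saddle point?

A bond's progress is the share made of its change in Wiberg bond order from end to end of the path; the energies, electronic, in the gas phase, at B3LYP-D3(BJ)/def2-SVP, count from the complex of the two partners. The barrier comes to 22.3 kcal/mol, the reaction energy to -20.8 kcal/mol. The saddle point in numbers: C4-C1 2.23 Å (bond order 0.38) and C6-C9 2.18 Å (bond order 0.39). There the two forming bonds have come 39% of their way on the mean; in its class, 181 steps computed alike, the median is 40% and eight of ten lie between 37% and 43%: this step lies inside that span. Up to a reaction energy of -14.4 kcal/mol, their median, these steps make up the more downhill half, with saddle points at a median of 40%; the other half at 41%: within a point of each other: in this class the two halves do not part; this step is of the more downhill half. Three classes, computed alike and ordered by their median reaction energies, each with that median and, behind it, the median of how far the bonds have come at its saddle points: a Curtius rearrangement, 223 steps: -47.6 kcal/mol, 34%; this step's class, 181 steps: -14.4 kcal/mol, 40%; a [2,3] rearrangement of an allyl sulfinate to an allyl sulfone, 38 steps: +3.2 kcal/mol, 46%. A next step of this step's class has 3 points to allow for around the class's median: eight of ten or more of its steps keep within that. At the more reliable ωB97M-V/def2-TZVP the median reaction energy for this step's class would be about -21 kcal/mol in place of -14.4 kcal/mol. At ωB97M-V/def2-TZVP the median reaction energy for the Curtius rearrangement would be about -56 kcal/mol in place of -47.6 kcal/mol. At ωB97M-V/def2-TZVP the median reaction energy for the [2,3] rearrangement of an allyl sulfinate to an allyl sulfone would be about -11 kcal/mol in place of +3.2 kcal/mol, so over half of the steps counted for it are downhill, not uphill.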